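Student: For this cycloaddition I find several values under the name "the barrier". Which number is meant?

Tutor: Begin with the two molecules as drawn. The diene `Cl/[CH:3]=[CH:4]/[CH:7]=[CH2:8]` carries a chlorine atom on C3, and its other terminus, C8, is a plain methylene end. In the alkene `CC(=O)[C:1](C)=[CH2:6]`, C1 bears both a methyl group and an acetyl group, while C6 is an unsubstituted methylene end. Two bonds form, C8-C1 and C3-C6. C7-C4 rises to a double bond. C8-C7, C4-C3 and C1-C6 each drop to a single bond. The product `CC(=O)[C@]1(C)CC=C[C@H](Cl)C1` is a cyclohexene with the chlorine on the carbon beside the ring double bond. At the transition state the reacting atoms form a ring of six atoms, the diene is s-cis and the approach is endo.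

There is one saddle point, then. How high does it stand, and in which kind of energy? What does each correction do to the value? A convention comes first: energies are given in electronic energy at ωB97M-V/def2-TZVP//B3LYP-D3(BJ)/def2-SVP in the gas phase, unless something else is named, and a barrier is counted from the separated molecules.

On that footing the calculation finds a barrier of 19.6 kcal/mol in electronic energy above the separated molecules at ωB97M-V/def2-TZVP//B3LYP-D3(BJ)/def2-SVP in the gas phase. This is the bare climb on the energy surface, with nothing vibrational in it.

Next comes the zero-point energy: going from electronic energy to electronic energy with zero-point energy at B3LYP-D3(BJ)/def2-SVP in the gas phase raises the barrier, counted from the separated molecules, by 1.8 kcal/mol. The saddle point then shows a barrier of 21.4 kcal/mol in electronic energy with zero-point energy above the separated molecules at ωB97M-V/def2-TZVP//B3LYP-D3(BJ)/def2-SVP in the gas phase.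

The enthalpy of activation is the difference in enthalpy between the transition state and the starting molecules, that is, the electronic climb together with zero-point energy and the thermal terms. For this step, going from electronic energy to enthalpy at B3LYP-D3(BJ)/def2-SVP in the gas phase moves the barrier, counted from the separated molecules, by 0.9 kcal/mol, which counts as about the same. The computed value is a barrier of 20.5 kcal/mol in enthalpy above the separated molecules at ωB97M-V/def2-TZVP//B3LYP-D3(BJ)/def2-SVP in the gas phase.

What happens on the way to free energy? Here going from electronic energy to free energy (harmonic, 1 atm) at B3LYP-D3(BJ)/def2-SVP in the gas phase raises the barrier, counted from the separated molecules, by 15.5 kcal/mol. That leaves a barrier of 35.1 kcal/mol in free energy (harmonic, 1 atm) above the separated molecules at ωB97M-V/def2-TZVP//B3LYP-D3(BJ)/def2-SVP in the gas phase.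

The standard state is a further choice. With the other one, the same saddle point has a barrier of 33.2 kcal/mol in free energy (harmonic, 1 M) above the separated molecules at ωB97M-V/def2-TZVP//B3LYP-D3(BJ)/def2-SVP in the gas phase.

The last choice is how the low modes are handled. At the second standard state this treatment yields a barrier of 33.5 kcal/mol in free energy (low modes after Grimme, 1 M) above the separated molecules at ωB97M-V/def2-TZVP//B3LYP-D3(BJ)/def2-SVP in the gas phase. At the first, the result is a barrier of 35.4 kcal/mol in free energy (low modes after Grimme, 1 atm) above the separated molecules at ωB97M-V/def2-TZVP//B3LYP-D3(BJ)/def2-SVP in the gas phase.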